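In `O=C(c1ccccc1)[CH2:4][CH2:3][O:7][CH:5]=[O:6]>>[OH:6][CH:5]=[O:7].O=C(c1ccccc1)[CH:4]=[CH2:3]`, H4-O6 forms. H4-C4 breaks, and C3-O7 breaks. The step drawn here, read from left to right, is an ester pyrolysis (syn elimination of an acid from a carboxylic or carbonic ester). The reactant, `[O:6]=[CH:5][O:7][CH2:3][CH2:4]C(=O)c1ccccc1`, is one molecule with an open chain between two carbonyl groups. At one end stands a phenyl ketone: the ketone carbonyl carbon carries the phenyl ring on one side and C4 on the other. C4 is a methylene carbon that bears H4, a second hydrogen and C3. C3 is a second methylene carbon, and it bears O7, the singly bonded oxygen of the ester. O7 links C3 to C5, the formyl carbon, which carries one hydrogen and is double-bonded to O6. The acyl part of the ester is therefore a formyl group, with no carbon substituent on C5. H4 stands on the carbon next to the ketone carbonyl, and the oxygen that departs stands on the neighbouring carbon. In this step H4 passes from C4 to O6, the carbonyl oxygen of the ester, and O7 stays with C5. At the saddle point H4, C4, C3, O7, C5 and O6 form a ring of six reacting atoms, and the ketone carbonyl group is s-cis to the forming C4-C3 double bond. The step yields two molecules: formic acid, `[O:7]=[CH:5][OH:6]`, and the enone `[CH2:3]=[CH:4]C(=O)c1ccccc1`. C4-C3 rises to a double bond, which gives a vinyl group on the ketone carbonyl carbon. O7-C5 rises to a double bond, C5-O6 drops to a single bond, and O6 now bears the former H4 as the hydroxyl hydrogen of the acid. Geometries from B3LYP-D3(BJ)/def2-SVP; on them electronic energies in the gas phase, barriers from the reactant at its lowest located minimum. This step's barrier is 41.3 kcal/mol at B3LYP/def2-SVP and 40.5 kcal/mol at B3LYP-D3(BJ)/def2-SVP: it moves by -0.8 kcal/mol. For that change the class's median is -0.2 kcal/mol over 95 steps computed alike; eight of ten lie between -1.1 kcal/mol and +0.7 kcal/mol; this step lies inside that span. A small median move, -0.2 kcal/mol: what counts on a next step of this class computed alike is the allowance, 0.9 kcal/mol around the barrier at B3LYP/def2-SVP with the median added: it held in eight of ten or more of these steps. For this step too the sum came within the allowance: 41.1 kcal/mol, 0.6 kcal/mol from its barrier at B3LYP-D3(BJ)/def2-SVP; taken as it is, the barrier at B3LYP/def2-SVP misses that at B3LYP-D3(BJ)/def2-SVP by 0.8 kcal/mol; this step is one of the 95 steps counted.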